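`C[Si](C)(C)[C@@H:6]([CH:5]=[CH2:4])[CH2:9][C:3](F)=[CH2:8]`

How high is the barrier of the step below at each of four levels of theory, and how far does each value lie from that of the level at which the geometry was found?

The ring in which the bonds change has six atoms at the saddle point, C4, C5, C6, C9, C3 and C8, in a boat shape, and the step as drawn is `C[Si](C)(C)[C@@H:6]([CH:5]=[CH2:4])[CH2:9][C:3](F)=[CH2:8]>>C[Si](C)(C)/[CH:6]=[CH:5]/[CH2:4][CH2:8][C:3](F)=[CH2:9]`. As drawn, from left to right, this step is a Cope rearrangement.

In the reactant, C6 carries the trimethylsilyl group and is bonded to C5, which is joined to C4 by a double bond. C6 is also bonded to C9, and C9 to C3, which carries the fluorine and is joined to C8 by a double bond. Reading across to the product, C4-C8 forms and C6-C9 breaks. C5-C6 and C9-C3 each rise to a double bond, while C4-C5 and C3-C8 each drop to a single bond.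

The saddle point and the minima on both sides were optimised at B3LYP-D3(BJ)/def2-SVP, and every other level here is a single point on those geometries. What barrier does each level give, what reaction energy, and how far does each barrier lie from that of the geometry's own level?

For the energies, the level is B3LYP-D3(BJ)/def2-SVP in the gas phase, the energies are given in electronic energy and a barrier is counted from the reactant at its lowest located minimum, unless something else is named. The step has a barrier of 37.7 kcal/mol at B3LYP-D3(BJ)/def2-SVP in the gas phase, in electronic energy, above the reactant at its lowest located minimum. Changing the basis set alone gives a barrier of 37.2 kcal/mol at B3LYP-D3(BJ)/6-31G(d)//B3LYP-D3(BJ)/def2-SVP in the gas phase, in electronic energy, above the reactant at its lowest located minimum. Changing the functional alone yields a barrier of 40.5 kcal/mol at PBE0-D3(BJ)/def2-SVP//B3LYP-D3(BJ)/def2-SVP in the gas phase, in electronic energy, above the reactant at its lowest located minimum. The single point with another functional and another basis set returns a barrier of 43.1 kcal/mol at ωB97X-D/6-311+G(d,p)//B3LYP-D3(BJ)/def2-SVP in the gas phase, in electronic energy, above the reactant at its lowest located minimum.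

Now the reaction energies, with the levels in the same order. The step comes out with a reaction energy of -0.2 kcal/mol at B3LYP-D3(BJ)/def2-SVP in the gas phase, in electronic energy, between the reactant and the product, each at its lowest located minimum. The next level has a reaction energy of -1.0 kcal/mol at B3LYP-D3(BJ)/6-31G(d)//B3LYP-D3(BJ)/def2-SVP in the gas phase, in electronic energy, between the reactant and the product, each at its lowest located minimum. Then comes a reaction energy of -0.6 kcal/mol at PBE0-D3(BJ)/def2-SVP//B3LYP-D3(BJ)/def2-SVP in the gas phase, in electronic energy, between the reactant and the product, each at its lowest located minimum. The remaining level gives a reaction energy of -2.0 kcal/mol at ωB97X-D/6-311+G(d,p)//B3LYP-D3(BJ)/def2-SVP in the gas phase, in electronic energy, between the reactant and the product, each at its lowest located minimum.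

That leaves the shifts of the barrier against the geometry's own level. From B3LYP-D3(BJ)/def2-SVP to B3LYP-D3(BJ)/6-31G(d)//B3LYP-D3(BJ)/def2-SVP the barrier, counted from the reactant at its lowest located minimum, moves by 0.5 kcal/mol: the two values count as about the same; both barriers are in electronic energy in the gas phase. Next, from B3LYP-D3(BJ)/def2-SVP to PBE0-D3(BJ)/def2-SVP//B3LYP-D3(BJ)/def2-SVP the barrier, counted from the reactant at its lowest located minimum, rises by 2.8 kcal/mol; both barriers are in electronic energy in the gas phase. Then, from B3LYP-D3(BJ)/def2-SVP to ωB97X-D/6-311+G(d,p)//B3LYP-D3(BJ)/def2-SVP the barrier, counted from the reactant at its lowest located minimum, rises by 5.4 kcal/mol; both barriers are in electronic energy in the gas phase.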